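As drawn, `CO[C:8]1=[N:5][C@H:6](C2CC2)[CH2:7]1` and `CO[C:8]1=[N:5][C@H:6](C2OCCO2)[CH2:7]1` are four-membered rings with a methoxy group on the ring carbon of the carbon-nitrogen double bond. They differ in one group and in nothing else: a cyclopropyl ring in the first molecule, a dioxolane ring in the second. That group stands on C6, which also bears the ring nitrogen N5 and the ring methylene C7. In the step, C7-C6 breaks, N5-C6 rises to a double bond, C7-C8 rises to a double bond and C8-N5 drops to a single bond. The changed group sits directly on an atom that gives up a bond. The ring opens to `C=C(/N=C/C1CC1)OC` in the cyclopropyl member and to `C=C(/N=C/C1OCCO1)OC` in the dioxolane member.

The forecaster pictured C6 as acquiring a partly filled orbital at the transition state, with some electron-deficient and radical-like character. It reasoned that the bent bonds of the cyclopropyl ring would overlap with that orbital and stabilise it. The forecaster thought the oxygens of the dioxolane group could not donate into C6 directly, and it expected that group to pull density away as an inductive acceptor. The forecaster concluded that the cyclopropyl member would have the lower barrier, and it guessed a size for the gap.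

Barriers are counted from the reactant at its lowest located minimum; unless something else is named they are given in electronic energy, in the gas phase, at ωB97M-V/def2-TZVP//B3LYP-D3(BJ)/def2-SVP. On the direction of the change, the blind forecast that the cyclopropyl member would have the lower barrier holds: the barrier in electronic energy above the reactant at its lowest located minimum at ωB97M-V/def2-TZVP//B3LYP-D3(BJ)/def2-SVP in the gas phase for the cyclopropyl member, 36.5 kcal/mol, is lower than that for the 1,3-dioxolan-2-yl member, 41.4 kcal/mol. The blind forecast of 2.5 kcal/mol for the gap by which the cyclopropyl member would lie below the other, both barriers taken in electronic energy above the reactant at its lowest located minimum at ωB97M-V/def2-TZVP//B3LYP-D3(BJ)/def2-SVP in the gas phase, came out 2.4 kcal/mol too small. In the calculation, the barrier in electronic energy above the reactant at its lowest located minimum at ωB97M-V/def2-TZVP//B3LYP-D3(BJ)/def2-SVP in the gas phase of the cyclopropyl member lies 4.9 kcal/mol below that of the 1,3-dioxolan-2-yl member.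

The question now goes to the bond that breaks at the carbon bearing the changed group. Bond orders are Wiberg bond orders in the IAO basis, at B3LYP-D3(BJ)/def2-SVP. The two members are about the same in the C7-C6 distance and the share of its change in bond order that C7-C6 has made, all at the transition state. As for the position along the path, the transition state is central in both members. The calculation carries the comparison to the end of the step, where the reaction energy in electronic energy between the separate, relaxed molecules of the two sides at ωB97M-V/def2-TZVP//B3LYP-D3(BJ)/def2-SVP in the gas phase for the 1,3-dioxolan-2-yl member, 9.1 kcal/mol, is higher than that for the cyclopropyl member, 3.0 kcal/mol. A second pair of barriers comes from the geometry calculations, where the barrier in electronic energy above the reactant at its lowest located minimum at B3LYP-D3(BJ)/def2-SVP in the gas phase for the 1,3-dioxolan-2-yl member, 38.1 kcal/mol, is higher than that for the cyclopropyl member, 33.1 kcal/mol.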